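`C[C:8]#[N+:7][N-:6]c1ccccc1.FC(F)(F)[C:9]#[N:3]`

A methyl group sits on C8 and a phenyl group on N6 of `C[C:8]#[N+:7][N-:6]c1ccccc1`, with N7 between them. The second molecule is a nitrile, and its carbon C9 bears the one group that varies: the trifluoromethyl group in `FC(F)(F)[C:9]#[N:3]`, the oxazol-2-yl group in `c1coc([C:9]#[N:3])n1`.

The reaction as drawn for the trifluoromethyl member is `C[C:8]#[N+:7][N-:6]c1ccccc1.FC(F)(F)[C:9]#[N:3]>>C[c:8]1[n:7][n:6](-c2ccccc2)[c:9](C(F)(F)F)[n:3]1`, and the oxazol-2-yl member ends in `C[c:8]1[n:3][c:9](-c2ncco2)[n:6](-c2ccccc2)[n:7]1`. Two bonds form, C8-N3 and N6-C9, and a ring closes through both. The varied group sits directly on C9, an atom that gains a bond, and one atom away from N3, which gains one too.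

Two questions stand open. What does this one change do to the barrier? And which of the two new bonds does it touch at the transition state, N6-C9 at the substituted carbon or C8-N3 at the nitrogen beside it?

The barrier comes first. Unless something else is named, an energy here is an electronic energy at ωB97M-V/def2-TZVP on geometries from B3LYP-D3(BJ)/def2-SVP in the gas phase and a barrier is counted from the separated molecules. In the calculation, going from the trifluoromethyl member to the oxazol-2-yl member raises the barrier in electronic energy above the separated molecules at ωB97M-V/def2-TZVP//B3LYP-D3(BJ)/def2-SVP in the gas phase by 3.2 kcal/mol, from -0.1 kcal/mol to 3.1 kcal/mol.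

Next, the transition states themselves, one bond at a time. The bond orders are of Wiberg's kind, in the IAO basis and the charges are IAO charges, at B3LYP-D3(BJ)/def2-SVP. The bond at C9 is the one to ask about at the outset: how far has N6-C9 come, and what charges stand on the other reacting atoms? The two members are about the same in the share of its change in bond order that N6-C9 has made, the charge on C8, the charge on N6 and the charge on N3, all at the transition state.

Then comes C8-N3, which closes at the nitrogen beside C9. How far has it come in each member? The share of its change in bond order that C8-N3 has made at the transition state of the trifluoromethyl member, 15%, is smaller than that at the transition state of the oxazol-2-yl member, 21%. Within the trifluoromethyl member, N6-C9 and C8-N3 are about equally far along at the transition state of the trifluoromethyl member. Where on the path do both structures stand? The transition state is early in both members.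

C9 itself bears the group that was changed. What charge does it hold in each transition state? The charge on C9 at the transition state of the trifluoromethyl member, 0.08 e, is more negative than that at the transition state of the oxazol-2-yl member, 0.14 e.

The step ends at a ring of five atoms, drawn as `Cc1nc(C(F)(F)F)n(-c2ccccc2)n1` for the trifluoromethyl member. How does each end compare with its starting molecules? The calculation finds that the reaction energy in electronic energy between the separate, relaxed molecules of the two sides at ωB97M-V/def2-TZVP//B3LYP-D3(BJ)/def2-SVP in the gas phase for the oxazol-2-yl member, -86.2 kcal/mol, is higher than that for the trifluoromethyl member, -90.0 kcal/mol.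

And the barriers on the level that supplied the geometries? In the computed energies, the barrier in electronic energy above the separated molecules at B3LYP-D3(BJ)/def2-SVP in the gas phase for the trifluoromethyl member, -3.2 kcal/mol, is lower than that for the oxazol-2-yl member, 0.4 kcal/mol.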